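I read the groups first. The azide is `N#CC[N:9]=[N+:4]=[N-:3]`, and N9 carries the cyanomethyl group while N3 is the terminal nitrogen. One alkene is `CCO[CH:6]=[C:8](C)C`. The other is `COC[CH:6]=[C:8](C)C`. C8 carries two methyl groups in both. The one change sits on C6: in the ethoxy member the oxygen is bonded directly to C6, and in the methoxymethyl member a methylene stands between that oxygen and C6.

Now the reaction as drawn: `N#CC[N:9]=[N+:4]=[N-:3].CCO[CH:6]=[C:8](C)C>>CCO[C@@H:6]1[N:9](CC#N)[N:4]=[N:3][C:8]1(C)C`. Two bonds form, N9-C6 and N3-C8. C6-C8 drops to a single bond, and so does N4-N9. The ring holds C6, N9, N4, N3 and C8, five atoms. C6 is a reacting atom, and the change stands right on it.

The forecaster reasoned that the oxygen lone pair in the ethoxy member would conjugate into the double bond. That polarization should make C8 nucleophilic and C6 electrophilic. The forecaster argued that the cyanomethyl azide would act as the electrophilic partner. The forecaster pictured the methoxymethyl member as an ordinary alkene with a poorer orbital match. The forecaster expected the ethoxy member to have the lower barrier, and it guessed a figure for the gap.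

Here the level is ωB97M-V/def2-TZVP//B3LYP-D3(BJ)/def2-SVP in the gas phase, energies are told in electronic energy and a barrier is measured from the separated molecules, save where something else is named. The blind forecast that the ethoxy member would have the lower barrier does not hold: the barrier in electronic energy above the separated molecules at ωB97M-V/def2-TZVP//B3LYP-D3(BJ)/def2-SVP in the gas phase for the ethoxy member, 15.9 kcal/mol, is higher than that for the methoxymethyl member, 14.7 kcal/mol. In the calculation, the barrier in electronic energy above the separated molecules at ωB97M-V/def2-TZVP//B3LYP-D3(BJ)/def2-SVP in the gas phase of the ethoxy member lies 1.2 kcal/mol above that of the methoxymethyl member. On the size of that gap, the blind forecast of 3.0 kcal/mol for the gap by which the ethoxy member would lie below the other, both barriers taken in electronic energy above the separated molecules at ωB97M-V/def2-TZVP//B3LYP-D3(BJ)/def2-SVP in the gas phase, came out 4.2 kcal/mol too large. I also look at a second pair of barriers. The barrier in electronic energy above the separated molecules at B3LYP-D3(BJ)/def2-SVP in the gas phase for the methoxymethyl member, 7.4 kcal/mol, is lower than that for the ethoxy member, 9.1 kcal/mol.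

I turn to the transition states, one bond at a time. By bond order is meant the Wiberg bond order in the IAO basis, at B3LYP-D3(BJ)/def2-SVP. The change stands on C6. I ask about N9-C6 next. The share of its change in bond order that N9-C6 has made at the transition state of the methoxymethyl member, 30%, is larger than that at the transition state of the ethoxy member, 22%. Then I go to the other carbon and to N3-C8. The share of its change in bond order that N3-C8 has made at the transition state of the methoxymethyl member, 34%, is smaller than that at the transition state of the ethoxy member, 45%. Within the ethoxy member, N3-C8 is further along than N9-C6 at the transition state of the ethoxy member.

How evenly do the two bonds change? The synchronicity at the transition state of the methoxymethyl member, 0.93, is larger than that at the transition state of the ethoxy member, 0.65. Now I take both bonds at once. The mean share of their change in bond order that the two forming bonds have made at the transition state of the methoxymethyl member, 32%, and that at the transition state of the ethoxy member, 34%, are about the same. Where on the path do the two saddle points stand? The transition state is early in both members.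

Where does the step end? The reaction energy in electronic energy between the separate, relaxed molecules of the two sides at ωB97M-V/def2-TZVP//B3LYP-D3(BJ)/def2-SVP in the gas phase for the methoxymethyl member, -38.0 kcal/mol, and that for the ethoxy member, -37.9 kcal/mol, are about the same.

Does the barrier go along with how far N3-C8 has come at the transition state?

In this pair the lower barrier in electronic energy above the separated molecules at ωB97M-V/def2-TZVP//B3LYP-D3(BJ)/def2-SVP in the gas phase goes with the smaller share of its change in bond order that N3-C8 has made at the transition state.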